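Start with what sits around the reacting atoms. Acetic acid, `C[C:5](O)=[O:7]`, carries a methyl group and a hydroxyl group on its carbonyl carbon C5, and O7 is the carbonyl oxygen. The other reactant, `[H]/N=[C:2](/N)[N:3](N)N`, has three nitrogens on C2: an imino nitrogen with its hydrogen, an amino group, and N3. N3 in turn carries two amino groups, which gives it two nitrogen neighbours beside C2. Both molecules are neutral as drawn, and neither contains a ring. The whole step as drawn is `C[C:5](O)=[O:7].[H]/N=[C:2](/N)[N:3](N)N>>[H]/N=[C:2](/N)[O:7][C:5](C)(O)[N:3](N)N`. Its class: steps of two public data sets, computed anew, in which bonds between the same elements form, break and change their order in the same pattern.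

Four bonds change here, all of them among the four atoms C5, O7, C2 and N3. The new bond C5-N3 joins the acid carbon to the nitrogen that carries the two amino groups, and those two groups travel with N3. The new bond O7-C2 joins the carbonyl oxygen of the acid to the carbon of the other reactant. N3-C2 breaks. C5-O7 drops to a single bond. At the saddle point the reacting atoms form a ring of four atoms, running C5, N3, C2, O7 and back to C5. No hydrogen changes its place in this step: the hydroxyl group stays on C5, and the imino and amino groups stay on C2. The product is `[H]/N=[C:2](/N)[O:7][C:5](C)(O)[N:3](N)N`. In it C5 bears four single bonds, to the methyl carbon, the hydroxyl oxygen, O7 and N3, and C2 bears O7 where N3 stood.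

Both barriers are electronic energies in the gas phase, counted from the separated molecules, on geometries from B3LYP-D3(BJ)/def2-SVP. At B3LYP/def2-SVP this step's barrier is 54.1 kcal/mol, at B3LYP-D3(BJ)/def2-SVP 45.9 kcal/mol: a move by -8.2 kcal/mol. For that change the class's median is -5.4 kcal/mol over 121 steps computed alike; eight of ten lie between -7.3 kcal/mol and -4.1 kcal/mol; this step lies under the lower end of that span. What to allow for on a next step of this class computed alike: 1.9 kcal/mol around the barrier at B3LYP/def2-SVP with the class's median added, as in eight of ten or more of these steps. For this step the sum is 48.7 kcal/mol and the barrier at B3LYP-D3(BJ)/def2-SVP 45.9 kcal/mol: 2.8 kcal/mol apart, outside the allowance; with nothing added the two barriers lie 8.2 kcal/mol apart; this step is itself among the 121 steps counted.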